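Look at what sits on the reacting atoms in `CO[CH:3]=[CH2:6].O=[N+]([O-])c1cccc([C:1](=[O:9])[O:10][OH:7])c1>>CO[C@@H:3]1[CH2:6][O:7]1.O=[N+]([O-])c1cccc([C:1]([OH:9])=[O:10])c1`. On the left you have two molecules. C3 carries a methoxy group, and its partner in the double bond, C6, is a bare methylene end. In the second molecule, what does O7 carry? It carries H7 and is bonded to O10: that is the peroxy link. O10 stands on C1, C1 also bears the carbonyl oxygen O9, and C1 sits on a benzene ring with a nitro group in the meta position.

Now read across the arrow. Which bonds have to change? C6-O7 forms and C3-O7 forms, and a three-membered ring closes around C3, C6 and O7. O7-H7 breaks and O7-O10 breaks. H7-O9 forms, in the same step. C6-C3 drops to a single bond. On the acid side, C1-O9 drops to a single bond, and O10-C1 gains double-bond character. The step drawn here, read from left to right, is an epoxidation of an alkene by a peracid (the Prilezhaev reaction).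

Where does the saddle point of this step come from? It was optimised at B3LYP-D3(BJ)/def2-SVP in the gas phase, and so were the minima on both sides. Three further levels are single points on those same geometries: B3LYP/6-31G(d), PBE0-D3(BJ)/def2-SVP and ωB97M-V/def2-TZVP. That leaves two open questions for you. What does going from the geometry's own level to each of the others do to the barrier? And how high is the barrier at each of them?

Before you hear any number, one convention: read every energy as electronic energy at B3LYP-D3(BJ)/def2-SVP in the gas phase unless the sentence names something else, and every barrier as measured from the separated molecules.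

Take the shifts in turn. What do you get on going to B3LYP/6-31G(d)? Set against B3LYP-D3(BJ)/def2-SVP, B3LYP/6-31G(d)//B3LYP-D3(BJ)/def2-SVP raises the barrier, counted from the separated molecules, by 2.0 kcal/mol, both in electronic energy in the gas phase. Now try PBE0-D3(BJ)/def2-SVP on the same structures. Set against B3LYP-D3(BJ)/def2-SVP, PBE0-D3(BJ)/def2-SVP//B3LYP-D3(BJ)/def2-SVP raises the barrier, counted from the separated molecules, by 3.9 kcal/mol, both in electronic energy in the gas phase. And what about ωB97M-V/def2-TZVP? Set against B3LYP-D3(BJ)/def2-SVP, ωB97M-V/def2-TZVP//B3LYP-D3(BJ)/def2-SVP raises the barrier, counted from the separated molecules, by 11.6 kcal/mol, both in electronic energy in the gas phase.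

So much for the shifts; now the barriers themselves, in the same order, with the geometry's own level at the head of the list. On the geometries optimised at B3LYP-D3(BJ)/def2-SVP, the saddle point's and those of the minima on both sides, the barrier in electronic energy above the separated molecules in the gas phase comes to 6.7 kcal/mol at B3LYP-D3(BJ)/def2-SVP, 8.7 kcal/mol at B3LYP/6-31G(d), 10.6 kcal/mol at PBE0-D3(BJ)/def2-SVP and 18.3 kcal/mol at ωB97M-V/def2-TZVP.

What about the whole step, from the molecules on the left to those on the right? The calculation arrives at a reaction energy of -48.6 kcal/mol at B3LYP-D3(BJ)/def2-SVP in the gas phase, in electronic energy, between the separate, relaxed molecules of the two sides. Next comes a reaction energy of -48.1 kcal/mol at B3LYP/6-31G(d)//B3LYP-D3(BJ)/def2-SVP in the gas phase, in electronic energy, between the separate, relaxed molecules of the two sides. After that you have a reaction energy of -53.9 kcal/mol at PBE0-D3(BJ)/def2-SVP//B3LYP-D3(BJ)/def2-SVP in the gas phase, in electronic energy, between the separate, relaxed molecules of the two sides. The list closes with a reaction energy of -50.8 kcal/mol at ωB97M-V/def2-TZVP//B3LYP-D3(BJ)/def2-SVP in the gas phase, in electronic energy, between the separate, relaxed molecules of the two sides.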